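Notes to self on this one. The drawing first: `Brc1ccc(-c2ccc[c:1]([N+:8]#[C-:2])c2)cc1>>Brc1ccc(-c2ccc[c:1]([C:2]#[N:8])c2)cc1`. C1 is a ring carbon of a biphenyl, and it carries the isocyano group through N8. The formal plus sits on N8 and the formal minus on the terminal C2. The second ring is attached meta to C1, and it bears a bromine para to the ring-ring bond. Neither the second ring nor the bromine is bonded to C1, N8 or C2. On the right-hand side C1-C2 forms and C1-N8 breaks, while C2 and N8 stay bonded to each other as a cyano group with no formal charges.

The step drawn here, read from left to right, is a rearrangement of an isocyanide to a nitrile.

The forecaster reasoned that the nitrile side would gain from a strong carbon-carbon single bond and a triple bond free of charge separation. It reasoned that the isocyanide side would have a weaker carbon-nitrogen single bond and a formally zwitterionic triple bond. The forecaster expected the ring to conjugate comparably with both groups, and it expected aryl substitution to change the reaction energy very little. For the climb, the forecaster reasoned that the triple bond would have to bend and that C1 would have to come partly away from N8 before bonding to C2 could build. It expected the ring pi system to help the bridged transition state, and it expected the remote bromine to have only a mild influence.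

For everything from here on, energies are given in electronic energy at ωB97M-V/def2-TZVP//B3LYP-D3(BJ)/def2-SVP in the gas phase, unless something else is named, and a barrier is counted from the reactant at its lowest located minimum. The calculation finds a barrier in electronic energy above the reactant at its lowest located minimum at ωB97M-V/def2-TZVP//B3LYP-D3(BJ)/def2-SVP in the gas phase that comes to 37.2 kcal/mol. On the climb, the blind forecast of 38.0 kcal/mol for the barrier in electronic energy above the reactant at its lowest located minimum at ωB97M-V/def2-TZVP//B3LYP-D3(BJ)/def2-SVP in the gas phase came out 0.8 kcal/mol too high, which counts as a hit.

The nitrile `N#Cc1cccc(-c2ccc(Br)cc2)c1` stands at the other end of the step. Between the two sides comes a reaction energy of -19.6 kcal/mol in electronic energy between the separate, relaxed molecules of the two sides at ωB97M-V/def2-TZVP//B3LYP-D3(BJ)/def2-SVP in the gas phase. The blind forecast of -21.0 kcal/mol for the reaction energy in electronic energy between the separate, relaxed molecules of the two sides at ωB97M-V/def2-TZVP//B3LYP-D3(BJ)/def2-SVP in the gas phase came out 1.4 kcal/mol too low, which counts as a hit.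

The same saddle point can also be quoted at other levels on unchanged geometries. Side by side, the barrier in electronic energy above the reactant at its lowest located minimum in the gas phase, always with the saddle point and the minima on both sides as optimised at B3LYP-D3(BJ)/def2-SVP, comes to 42.2 kcal/mol at B3LYP-D3(BJ)/def2-SVP, 39.0 kcal/mol at B3LYP-D3(BJ)/6-31G(d), 38.1 kcal/mol at M06-2X/def2-TZVP and 37.2 kcal/mol at ωB97M-V/def2-TZVP. Taking the shifts one at a time, going from B3LYP-D3(BJ)/def2-SVP to B3LYP-D3(BJ)/6-31G(d)//B3LYP-D3(BJ)/def2-SVP, in electronic energy in the gas phase, lowers the barrier, counted from the reactant at its lowest located minimum, by 3.2 kcal/mol. Likewise, going from B3LYP-D3(BJ)/def2-SVP to M06-2X/def2-TZVP//B3LYP-D3(BJ)/def2-SVP, in electronic energy in the gas phase, lowers the barrier, counted from the reactant at its lowest located minimum, by 4.1 kcal/mol.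

Last come the continuum models, two for each of two solvents. Going from the gas phase to a conductor-like polarizable continuum model of acetonitrile at B3LYP-D3(BJ)/def2-SVP, in electronic energy, moves the barrier, counted from the reactant at its lowest located minimum, by 0.2 kcal/mol, which counts as about the same. The second model of that solvent is next: going from the gas phase to the SMD (solvation model based on density) continuum model of acetonitrile at B3LYP-D3(BJ)/def2-SVP, in electronic energy, moves the barrier, counted from the reactant at its lowest located minimum, by 0.5 kcal/mol, which counts as about the same. Switching the solvent, going from the gas phase to a conductor-like polarizable continuum model of toluene at B3LYP-D3(BJ)/def2-SVP, in electronic energy, moves the barrier, counted from the reactant at its lowest located minimum, by 0.1 kcal/mol, which counts as about the same. To finish, going from the gas phase to the SMD (solvation model based on density) continuum model of toluene at B3LYP-D3(BJ)/def2-SVP, in electronic energy, moves the barrier, counted from the reactant at its lowest located minimum, by 0.3 kcal/mol, which counts as about the same.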